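Exam question: which bonds change in the following reaction, between which atoms, and what sits at the reacting atoms? In `O=C(C(F)(F)F)[C:4]1=[CH:7][CH2:8]O[CH2:5]1>>O=C(C(F)(F)F)[c:4]1[cH:7][cH:8]o[cH:5]1.[H][H]`, a trifluoroacetyl group sits on C4, and the ring oxygen links C5 to C8. The step drawn here, read from left to right, is a loss of dihydrogen from a five-membered ring (a 1,4-elimination across the ring).

The reactant `O=C([C:4]1=[CH:7][CH2:8]O[CH2:5]1)C(F)(F)F` has a ring of four carbons and one oxygen, with one carbon-carbon double bond in it, C7-C4. Beyond its two ring bonds, C4 carries the trifluoroacetyl group: the carbonyl carbon is joined directly to C4, and the other carbon of the group bears three fluorines. C7, the other end of the double bond, bears one hydrogen. C5 and C8 are the two ring carbons joined to the oxygen, and each bears two hydrogens as drawn: H5 is one of the pair on C5, and H8 is one of the pair on C8. C5 is bonded to C4, and C8 is bonded to C7, which places each of these two carbons next to one end of the double bond.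

Two bonds break, C5-H5 and C8-H8. One bond forms, H8-H5, and it gives the second product `[H][H]`. Three ring bonds change their order: C7-C4 drops to a single bond, while C8-C7 and C4-C5 each rise to a double bond. The two carbon-oxygen bonds of the ring stay single as drawn, and the trifluoroacetyl group stays on C4. The new ring in `O=C([c:4]1[cH:7][cH:8]o[cH:5]1)C(F)(F)F` is a furan, in which C5 and C8 each bear one hydrogen.

Counted from the reactant at its lowest located minimum; in this class one molecule passes through the saddle point; all at B3LYP-D3(BJ)/def2-SVP in the gas phase, the geometries and harmonic frequencies too. Zero-point energy is what a molecule's vibrations keep at absolute zero; a barrier takes in its change from starting point to saddle point. This reaction's barrier: 50.8 kcal/mol in electronic energy, 46.4 kcal/mol with zero-point energy; the correction is -4.4 kcal/mol. Over 159 counted reactions of the class: a median of -4.6 kcal/mol, -5.1 kcal/mol to -4.5 kcal/mol for four in five. Taking 4.6 kcal/mol off the electronic barrier of each of these reactions gave the one with zero-point energy to within 0.5 kcal/mol in at least four cases in five: the margin to keep. Here: 46.2 kcal/mol with the median correction, 46.4 kcal/mol by the calculation: 0.2 kcal/mol apart, inside the margin.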